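`O=[C:7]([CH:3]=[N+:8]=[N-:4])[CH2:2]COC(F)(F)F>>[N:4]#[N:8].O=[C:7]=[CH:3][CH2:2]COC(F)(F)F`

`O=[C:7]([CH:3]=[N+:8]=[N-:4])[CH2:2]CC1CCC1>>[N:4]#[N:8].O=[C:7]=[CH:3][CH2:2]CC1CCC1`

The pair shown is made of two reactions of a single class: each time, from left to right as drawn, a Wolff rearrangement.

What stays the same in both reactions is the reacting core. On the left-hand side of the trifluoromethoxy member and of the cyclobutyl member stands a single diazo ketone: the carbonyl carbon C7 bears C2 and C3, C3 is bonded to N8, and N8 is bonded to N4. On the right-hand side of each stand two molecules: dinitrogen, made of N4 and N8, and a ketene, in which C7 is doubly bonded to C3 and C3 carries C2. C2-C3 forms, a new bond between two atoms that are both attached to C7 on the left. C2-C7 breaks, and C3-N8 breaks. C7-C3 rises to a double bond, and N8-N4, double on the left, is triple on the right. The one group that differs is the substituent on the methylene carbon attached to C2: a trifluoromethoxy group in the trifluoromethoxy member, a cyclobutyl group in the cyclobutyl member. On each side that methylene carbon separates C2 from the group, which lies further off from the atoms whose bonds change.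

The same structures, those optimised in the gas phase, are used in both media; what is compared throughout is the electronic reaction energy at B3LYP-D3(BJ)/def2-SVP; a reaction energy is, for both members, the difference between the separate, relaxed molecules of the two sides, left-hand side subtracted from right-hand side; a difference of 1.0 kcal/mol or less is too close to call; above that, the lower reaction energy is the more negative or less positive one.

In the gas phase the reaction energy of the trifluoromethoxy member is -22.1 kcal/mol and that of the cyclobutyl member -21.4 kcal/mol, 0.7 kcal/mol from each other: no lower member is named.

In a conductor-like polarizable continuum model of acetonitrile the trifluoromethoxy member shows a reaction energy of -19.7 kcal/mol, the cyclobutyl member one of -18.5 kcal/mol: a difference of 1.2 kcal/mol, and the trifluoromethoxy member lies lower.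

Run the cyclobutyl member's reaction forwards and the trifluoromethoxy member's backwards, on paper: the energy of that exchange is the cyclobutyl member's reaction energy less the trifluoromethoxy member's.

Between the gas phase and the conductor-like model of acetonitrile the shifts in reaction energy are +2.4 kcal/mol for the trifluoromethoxy member, +2.9 kcal/mol for the cyclobutyl member; the difference reads +0.7 kcal/mol in the gas phase and +1.2 kcal/mol in the conductor-like model of acetonitrile and so changes by 0.5 kcal/mol.

For this class the count runs over 135 pairs, which draw on 108 reactions: the median sizes are 2.5 kcal/mol for the shift of a reaction energy and 0.6 kcal/mol for the change of a difference; in eight pairs out of ten the change stays at 1.0 kcal/mol or less; a lower member can be named in the gas phase in 63 pairs: in the conductor-like model of acetonitrile the same member is lower in 50, the other in none, and the call is too close in 13; this pair is one of the pairs counted for the class.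

Looking ahead to the next pair of this class, no correction is applied: the difference in the gas phase is taken over in the conductor-like model of acetonitrile, and eight times out of ten that misses by 1.0 kcal/mol or less; the lower member stays the lower in 50 of 63 pairs that can be ranked; a difference changes by 0.6 kcal/mol in the median, a reaction energy on its own shifts by 2.5 kcal/mol: at least twice as much; whether the continuum model is right in itself, these counts do not say.

For this pair the rule is off by 0.5 kcal/mol, a miss within the 1.0 kcal/mol that covers eight pairs in ten; and a ranking is possible in the conductor-like model of acetonitrile (the trifluoromethoxy member lower) but not in the gas phase.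

How often such an estimate holds was counted on some computed cases of the class; for further cases it may hold less often.

On the same geometries the more reliable ωB97M-V/def2-TZVP gives gas-phase reaction energies of -33.5 kcal/mol for the trifluoromethoxy member and -32.3 kcal/mol for the cyclobutyl member.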